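All the forecaster had to go on were the drawn structures, the bonds that change, the level of theory and the medium; it had no number from the calculation and no geometry for any saddle point. The step it looked at is this: `CC(=O)[C:5]#[N+:2][N-:7]C.C/[CH:6]=[CH:1]\C=O>>CC(=O)[C:5]1=[N:2][N:7](C)[C@H:1](C=O)[C@@H:6]1C`. As drawn, from left to right, this step is a 1,3-dipolar cycloaddition of a nitrile imine to an alkene. Partner A is `C[N-:7][N+:2]#[C:5]C(C)=O`, which bears N2, C5 and N7, and partner B is `C/[CH:6]=[CH:1]\C=O`, which bears C1 and C6.

Read the drawing the way you would read any scheme. In partner A the chain runs from C5 through N2 to N7, with an acetyl group on C5 and a methyl group on N7. In partner B, C6 and C1 are the two alkene carbons, with a methyl group on C6 and the aldehyde group on C1. Two new bonds form, C5-C6 and N7-C1, so a five-membered ring closes, and that ring holds C5, N2, N7, C1 and C6. In the product C5 and N2 are joined by a double bond, and C6-C1 drops to a single bond.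

The forecaster reasoned that C5 would be the more nucleophilic end of the dipole. It reasoned that the aldehyde would make C6 the electrophilic end of the alkene. From that polarity it expected C5-C6 to be the shorter of the two forming bonds, with N7 reaching for C1 from farther off. Two features should blunt the reactivity. The acetyl group on C5 should drain density from the nucleophilic end, and the methyl group on C6 should get in the way where the shorter bond must form. The forecaster therefore expected a barrier above that of a bare nitrile imine with a simple activated alkene. It thought the high reactivity of the dipole would keep the climb from getting out of hand. It also reasoned that a strongly exothermic step should reach its transition state early. It pictured both new bonds as still long at that point.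

Now to the calculation. What follows is electronic energy at ωB97M-V/def2-TZVP on geometries from B3LYP-D3(BJ)/def2-SVP in the gas phase, with each barrier counted from the separated molecules, wherever nothing else is named. How high is the climb? With the saddle point and the minima on both sides kept as optimised at B3LYP-D3(BJ)/def2-SVP, the barrier in electronic energy above the separated molecules in the gas phase comes to 6.1 kcal/mol at B3LYP/6-31G(d), 3.7 kcal/mol at M06-2X/def2-TZVP and 2.6 kcal/mol at ωB97M-V/def2-TZVP. The blind forecast of 14.0 kcal/mol for the barrier in electronic energy above the separated molecules at ωB97M-V/def2-TZVP//B3LYP-D3(BJ)/def2-SVP in the gas phase turned out 11.4 kcal/mol too high. For the overall change the calculation gives a -70.3 kcal/mol reaction energy in electronic energy between the separate, relaxed molecules of the two sides at ωB97M-V/def2-TZVP//B3LYP-D3(BJ)/def2-SVP in the gas phase.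

Bending the partners into their saddle-point shapes has a price. The electronic distortion energy of partner B at B3LYP-D3(BJ)/def2-SVP in the gas phase, 3.3 kcal/mol, is smaller than that of partner A, 10.5 kcal/mol. Set against that cost stands an electronic interaction energy of -14.9 kcal/mol between the two distorted partners at the transition state at B3LYP-D3(BJ)/def2-SVP in the gas phase.

Now the geometry. The path runs in one stage. The optimised saddle point has a C5-C6 distance of 2.29 Å at the transition state, set beside a C5-C6 distance of 1.52 Å at the product end of the path. The blind forecast of 2.20 Å for C5-C6 at the transition state turned out 0.09 Å too short, which counts as a hit. The second new bond comes with an N7-C1 distance of 2.58 Å, set beside an N7-C1 distance of 1.47 Å at the product end of the path. The blind forecast of 2.55 Å for N7-C1 at the transition state turned out 0.03 Å too short, which counts as a hit.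

What happens to the electrons comes next. The charges are IAO charges and the bond orders are of Wiberg's kind, in the IAO basis, at B3LYP-D3(BJ)/def2-SVP. Across the gap between the partners, partner A has given up 0.06 e of charge at the transition state, and partner B has taken up 0.06 e of charge at the transition state. The bonds already present stand at a bond order of 1.97 for C5-N2 at the transition state, a bond order of 1.62 for C6-C1 and a bond order of 1.56 for N7-N2. The new bonds show a bond order of 0.23 for C5-C6 and a bond order of 0.12 for N7-C1. C5-C6 has made 24% of its change in bond order, and N7-C1 has made 12% of its change in bond order. On average the two forming bonds stand at 18% of their change in bond order. Along the path C5-C6 changes before N7-C1. On the position of the transition state, the blind forecast that the transition state would be early holds: the transition state is early.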